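`C/[N:2]=[N+:7](\C)[N-:5]C.C[C:9]#[CH:1]`

How far along its path does the saddle point of this step lie, and where does that place the step among its like?

The ring of atoms in which the bonds change holds N2, N7 and N5 of one molecule and C9 and C1 of the other, five atoms at the saddle point, in the reaction `C/[N:2]=[N+:7](\C)[N-:5]C.C[C:9]#[CH:1]>>C[N:2]1[N:7](C)[N:5](C)[C:9](C)=[CH:1]1`. As drawn, from left to right, this step is a 1,3-dipolar cycloaddition of an azimine to an alkyne.

The azimine `C/[N:2]=[N+:7](\C)[N-:5]C` is an open chain of three nitrogen atoms, with N7 between N2 and N5. N7 carries the formal positive charge, N5 the formal negative charge, and N2 no formal charge. N2-N7 is drawn as a double bond and N7-N5 as a single bond. Each of the three nitrogen atoms carries one methyl group. The alkyne `[CH:1]#[C:9]C` has its triple bond between C1 and C9. C9 carries a methyl group and C1 a hydrogen atom. The two ends of the triple bond therefore differ, and the drawn reaction says which end goes to which end of the chain.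

N2, the chain end with the double bond, joins C1, the carbon with the hydrogen atom, and N2-C1 forms. N5, the chain end with the negative charge, joins C9, the carbon with the methyl group, and N5-C9 forms. These are the two new bonds, and no bond breaks in the drawn reaction. N7 takes no new bond and stays between N2 and N5 with its methyl group. N2-N7 drops to a single bond. C1-C9, a triple bond in the alkyne, stands as a double bond in the product `C[C:9]1=[CH:1][N:2](C)[N:7](C)[N:5]1C`. N7-N5 is drawn as a single bond in both structures. The product carries no formal charge. In it, N5 and C9 are neighbours that each carry a methyl group, and N2 and C1 are neighbours that carry a methyl group and a hydrogen atom respectively.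

How far a bond has come means the share that it has made of its change in Wiberg bond order between the path's two ends; energies are electronic, at B3LYP-D3(BJ)/def2-SVP, in the gas phase, counted from the complex of the two partners. The barrier comes to 22.6 kcal/mol, the reaction energy to -39.4 kcal/mol. The saddle point in numbers: N2-C1 2.08 Å (bond order 0.38) and N5-C9 2.22 Å (bond order 0.32). The 158 steps of its class, computed alike, have a median of 30% for how far the two forming bonds have come at the saddle point, and eight of ten lie between 28% and 32%; here it is 33% on the mean: this step lies at the upper edge of that span. Cut in two at their median reaction energy, -51.5 kcal/mol, these steps part so: the more downhill half has its saddle points at a median of 29%, the other half at 30%: in this class the two halves do not part clearly; this step is of the less downhill half. Three classes, computed alike and ordered by their median reaction energies, each with that median and, behind it, the median of how far the bonds have come at its saddle points: this step's own class, 158 steps: -51.5 kcal/mol, 30%; 415 steps of the kind a 1,3-dipolar cycloaddition of a nitrone to an alkene: -20.9 kcal/mol, 39%; 632 steps of the kind an electrocyclic ring opening of a cyclobutenone to a vinylketene: -1.5 kcal/mol, 59%.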